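In `C=C/[C:9](c1cccnc1)=[CH:8]\[CH:4]=[CH:5]/[CH3:7]>>C=C[C@H:9](c1cccnc1)/[CH:8]=[CH:4]\[CH:5]=[CH2:7]`, the bond H7-C9 has to be made and the bond H7-C7 has to be broken. H7 starts on C7, the methyl end of a chain that runs through C5, C4 and C8 to C9, the carbon that also carries the vinyl group and the pyridine ring. The drawn double bonds move along that chain: C7-C5 rises to a double bond, C4-C8 rises to a double bond, C5-C4 drops to a single bond and C8-C9 drops to a single bond.

The step drawn here, read from left to right, is a [1,5]-sigmatropic hydrogen shift.

The saddle point and the minima on both sides were optimised at B3LYP-D3(BJ)/def2-SVP in the gas phase, and every other level named below is a single point on those structures. Two questions stand open. How high is the barrier at the level of the geometry, and what reaction energy goes with it? And how far does each number differ when the level is changed while the structures stay as they are?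

The level is B3LYP-D3(BJ)/def2-SVP in the gas phase, the energies are given in electronic energy and a barrier is counted from the reactant at its lowest located minimum, unless something else is named. The step has a barrier of 40.9 kcal/mol above the reactant at its lowest located minimum, in electronic energy at B3LYP-D3(BJ)/def2-SVP in the gas phase. With it comes a 10.6 kcal/mol reaction energy between the reactant and the product, each at its lowest located minimum, in electronic energy at B3LYP-D3(BJ)/def2-SVP in the gas phase.

The first single point keeps the functional of the optimisation and changes the basis set. The calculation now yields a barrier of 42.1 kcal/mol above the reactant at its lowest located minimum, in electronic energy at B3LYP-D3(BJ)/def2-TZVP//B3LYP-D3(BJ)/def2-SVP in the gas phase. Beside it stands a 10.0 kcal/mol reaction energy between the reactant and the product, each at its lowest located minimum, in electronic energy at B3LYP-D3(BJ)/def2-TZVP//B3LYP-D3(BJ)/def2-SVP in the gas phase. As a shift, in electronic energy in the gas phase, the change from B3LYP-D3(BJ)/def2-SVP to B3LYP-D3(BJ)/def2-TZVP//B3LYP-D3(BJ)/def2-SVP raises the barrier, counted from the reactant at its lowest located minimum, by 1.2 kcal/mol.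

The next single point keeps the basis set of the optimisation and takes a second functional. Here the step carries a barrier of 39.1 kcal/mol above the reactant at its lowest located minimum, in electronic energy at PBE0-D3(BJ)/def2-SVP//B3LYP-D3(BJ)/def2-SVP in the gas phase. With it comes a 10.8 kcal/mol reaction energy between the reactant and the product, each at its lowest located minimum, in electronic energy at PBE0-D3(BJ)/def2-SVP//B3LYP-D3(BJ)/def2-SVP in the gas phase. Put as a difference, in electronic energy in the gas phase, the change from B3LYP-D3(BJ)/def2-SVP to PBE0-D3(BJ)/def2-SVP//B3LYP-D3(BJ)/def2-SVP lowers the barrier, counted from the reactant at its lowest located minimum, by 1.8 kcal/mol.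

A third functional enters on two basis sets. On the basis set of the optimisation, the step has a barrier of 41.6 kcal/mol above the reactant at its lowest located minimum, in electronic energy at ωB97X-D/def2-SVP//B3LYP-D3(BJ)/def2-SVP in the gas phase. Alongside stands an 8.6 kcal/mol reaction energy between the reactant and the product, each at its lowest located minimum, in electronic energy at ωB97X-D/def2-SVP//B3LYP-D3(BJ)/def2-SVP in the gas phase. As a shift, in electronic energy in the gas phase, the change from B3LYP-D3(BJ)/def2-SVP to ωB97X-D/def2-SVP//B3LYP-D3(BJ)/def2-SVP moves the barrier, counted from the reactant at its lowest located minimum, by 0.7 kcal/mol: the two values count as about the same.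

The other basis set of this pair brings a barrier of 42.3 kcal/mol above the reactant at its lowest located minimum, in electronic energy at ωB97X-D/6-311+G(d,p)//B3LYP-D3(BJ)/def2-SVP in the gas phase. Next to it stands a 7.7 kcal/mol reaction energy between the reactant and the product, each at its lowest located minimum, in electronic energy at ωB97X-D/6-311+G(d,p)//B3LYP-D3(BJ)/def2-SVP in the gas phase. Put as a difference, in electronic energy in the gas phase, the change from B3LYP-D3(BJ)/def2-SVP to ωB97X-D/6-311+G(d,p)//B3LYP-D3(BJ)/def2-SVP raises the barrier, counted from the reactant at its lowest located minimum, by 1.4 kcal/mol.

The last single point pairs a fourth functional with the basis set of the first single point. For the step it yields a barrier of 42.5 kcal/mol above the reactant at its lowest located minimum, in electronic energy at ωB97M-V/def2-TZVP//B3LYP-D3(BJ)/def2-SVP in the gas phase. With it comes a 7.1 kcal/mol reaction energy between the reactant and the product, each at its lowest located minimum, in electronic energy at ωB97M-V/def2-TZVP//B3LYP-D3(BJ)/def2-SVP in the gas phase. As a shift, in electronic energy in the gas phase, the change from B3LYP-D3(BJ)/def2-SVP to ωB97M-V/def2-TZVP//B3LYP-D3(BJ)/def2-SVP raises the barrier, counted from the reactant at its lowest located minimum, by 1.6 kcal/mol.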